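`[Pd:1]([C@@H:5]([CH2:3]c1nc2c(cc(Cl)c(c2)Cl)n1COC(CO)CO)C(OC)=O)(<-[P:4](C1CCCCC1)(c1ccccc1-c1c(OC)cccc1OC)C1CCCCC1)[Cl:6]>>[PdH:1]<-1(<-[CH:5](C(=O)OC)=[CH:3]1c1n(c2cc(c(cc2n1)Cl)Cl)COC(CO)CO)(<-[P:4](C1CCCCC1)(C1CCCCC1)c1c(-c2c(OC)cccc2OC)cccc1)[Cl:6]` Put your finger on the far end of this drawing, at the benzene ring with its two chlorine atoms. That ring is fused to a five-membered ring holding two nitrogens. One nitrogen carries a chain: a methylene, an ether oxygen, then a carbon with two hydroxymethyl arms. Now go the other way, to the ring carbon between the nitrogens, and step out to C3, which holds H3 and one unnamed hydrogen. From C3 you reach C5, which bears a methyl ester and is bonded to Pd1. What else sits on the metal? At the start Pd1 holds a dimethoxybiphenylyl dicyclohexylphosphine and chloride. Energies and coordinates rest on OrbMol v2 (a neural network potential).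

Which atoms move? In the drawing Pd1-H3 forms while C3-H3 breaks; C3 joins Pd1 as part of the bound alkene. What happens here is the loss of a beta hydrogen from a palladium alkyl to the metal.

What does the drawing leave open? First, is H3 already near the metal? It is not drawn, but at the start H3 and C3 are already held by Pd1, an agostic contact. How do the ligands stand around Pd1? On Pd1, C5 lies opposite P4 at the start and the former H3 opposite Cl6 at the end; forms with the ligands rearranged were not examined. And the alkene? At the end the two groups on the bound alkene stand on opposite sides of the double bond.

Now follow H3 as it travels. C3-H3 runs from 1.21 Å at the start to 1.66 Å at the saddle point. Pd1-H3 is 1.55 Å at the saddle point and 1.52 Å at the end. At the transition state the angle C3-H3-Pd1 is 87°, at the end 70°. What do the carbons do meanwhile? At the start Pd1-C3 is 2.28 Å, at the transition state 2.21 Å. Pd1-C5 is 2.15 Å at the transition state, against 2.04 Å at the start and 2.27 Å at the end. At the saddle point C5-C3 measures 1.41 Å; it is 1.48 Å at the start and 1.37 Å at the end. And the other ligands? Pd1-P4 goes from 2.39 Å at the start to 2.33 Å at the transition state and to 2.28 Å at the end. At the start Pd1-Cl6 is 2.32 Å, at the transition state 2.37 Å, at the end 2.41 Å.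

How were the energies obtained? OrbMol v2 was fitted to ωB97M-V/def2-TZVPD; a small network trained at that level on similar steps corrected the electronic energies. Electronic energies hold no zero-point energy, while a hydrogen moves in this step. Counting starts at the starting minimum, with gas-phase electronic energy, except where stated. You pay a climb of 4.6 kcal/mol in electronic energy to the saddle point, and the same passage costs an activation barrier of 3.3 kcal/mol in free energy (298 K, one atmosphere, low modes after Grimme). The barrier comes from one starting conformer. Where does the step finish? Counted from the start, the final form is 1.3 kcal/mol higher in electronic energy. Thermal terms were taken from the potential without the correction. In free energy at 298 K the end lies at 0.4 kcal/mol against the start. Only this step of the cycle was calculated.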